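Which bonds get made and which get broken, by label, in `C[c:6]1[n:5][n:4](-c2cccnc2)[c:8](=O)[o:2]1>>C[C:6]#[N+:5][N-:4]c1cccnc1.O=[C:8]=[O:2]`? As drawn, from left to right, this step is a loss of carbon dioxide from a 1,3,4-oxadiazol-2(3H)-one to a nitrile imine. C6-O2 and N4-C8 are the two bonds that break, and no bond forms between atoms that start apart. The reactant is a ring of five atoms, running C6, N5, N4, C8, O2 and back to C6. C6 carries a methyl group. N4 carries a pyridine ring, attached through the carbon next but one to the pyridine nitrogen. C8 is a carbonyl carbon, with an exocyclic oxygen double-bonded to it. Breaking C6-O2 and N4-C8 opens the five-membered ring at two places and splits it into two molecules. One is the carbon dioxide, made up of C8, O2 and the carbonyl oxygen, with C8-O2 drawn as a double bond. The other is the nitrile imine, an open chain of C6, N5 and N4. There C6-N5 is drawn as a triple bond, N5 bears a formal positive charge and N4 a formal negative charge. The structures are the gas-phase ones throughout, and a solvent model is laid on them in single-point calculations; the barriers told here are electronic energies, all at B3LYP-D3(BJ)/def2-SVP; barriers are heights above the reactant at its lowest located minimum. The barrier of this step is 53.1 kcal/mol in the gas phase, 51.0 kcal/mol in a conductor-like polarizable continuum model of toluene: the change of medium shifts the barrier by -2.1 kcal/mol. Across the 111 steps counted in this class, a median shift of -2.1 kcal/mol is found, and a span of -2.8 kcal/mol to -1.4 kcal/mol for eight of ten; this step is one of the counted; it lies within that span. For a further step that belongs to this class, the estimate of the barrier in the conductor-like model of toluene is the value in the gas phase less 2.1 kcal/mol; the margin on that is 0.7 kcal/mol, the farthest that the span runs from its median; the margin is on the shift alone, not on how true the continuum model is. Put to this step, the rule gives 53.1 kcal/mol less 2.1 kcal/mol, or 51.0 kcal/mol: to the tenth the barrier computed in the conductor-like model of toluene; had nothing been taken off, 2.1 kcal/mol would lie between the two.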